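Take the groups as you see them drawn in `C/[N:1]=[C:4](C)/[CH:7]=[C:8](/C)[O:2][C:3](C)=O>>C[N:1](/[C:4](C)=[CH:7]\[C:8](C)=[O:2])[C:3](C)=O`: a methyl group sits on N1, a second on C4 and a third on C8, C7 between those two carbons bears one hydrogen, and O2 on C8 carries the acetyl group, whose carbonyl carbon is C3.

The step drawn here, read from left to right, is a 1,5-shift of an acyl group from oxygen to nitrogen.

So what is the reactant? Read from N1, it is an open chain of five atoms, N1, C4, C7, C8 and O2, with one double bond between N1 and C4 and another between C7 and C8, joined by the single bond C4-C7. N1 is the nitrogen of an imine. At the other end of the chain, O2 is the single-bonded oxygen of an enol ester: it links C8 to C3, and C3 bears a methyl group and a carbonyl oxygen.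

Which bonds have to change? The bond O2-C3 breaks and N1-C3 forms, so C3 leaves one end of the chain and arrives at the other, with its methyl group and its carbonyl oxygen still on it. Along the chain, C4-C7 rises to a double bond, C8-O2 rises to a double bond, N1-C4 drops to a single bond, and C7-C8 drops to a single bond. And the atoms outside this list? The methyl groups on N1, C4 and C8 stay where they are, and so does the hydrogen on C7.

What is new in the product? N1 now bears three carbons, as the nitrogen of an amide with C3 as its carbonyl carbon, and O2 is the carbonyl oxygen of a ketone at C8.

Geometries from B3LYP-D3(BJ)/def2-SVP; on them electronic energies in the gas phase, barriers from the reactant at its lowest located minimum. 6.7 kcal/mol at B3LYP/def2-SVP, 5.9 kcal/mol at B3LYP-D3(BJ)/def2-SVP: this step's barrier moves by -0.8 kcal/mol between the two. Of its class 64 steps are computed alike: for them that move has a median of -1.8 kcal/mol, and eight of ten lie between -4.8 kcal/mol and -0.6 kcal/mol: this step lies inside that span. A next step of this class computed alike: its barrier at B3LYP/def2-SVP plus the class's median, give or take 3.0 kcal/mol, is what to expect at B3LYP-D3(BJ)/def2-SVP: it held in eight of ten or more of these steps. Tried on this step: 4.9 kcal/mol expected, 5.9 kcal/mol found at B3LYP-D3(BJ)/def2-SVP: off by 1.0 kcal/mol, inside the allowance.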